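How high is the barrier for this step, `CCC(=O)[C@:7]1(C)[CH:3]=[CH:1][CH2:6][S:9]1(=O)=O>>CCC(=O)/[C:7](C)=[CH:3]/[CH:1]=[CH2:6].O=[S:9]=O`, and what does its transition state look like?

The forecaster thought at once of the contrast between the two carbons bonded to the sulfur. The step drawn here, read from left to right, is a cheletropic loss of sulfur dioxide from a 3-sulfolene to a diene. Let us read the drawing slowly before any number comes in. The reactant is a five-membered ring with one sulfur in it, and that sulfur carries two oxygens. In the ring, S9 is bonded to C7 and to C6, and a double bond joins C3 and C1. C7 bears a methyl group and the ketone carbonyl, and C6 is a methylene. Across the arrow, C7-S9 and C6-S9 break, C7-C3 and C1-C6 rise to double bonds, and C3-C1 drops to a single bond.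

Now follow the reasoning from that drawing. The forecaster mistakenly took the forming diene to be s-trans and reasoned that this shape would rule out a symmetric departure of the sulfur; in fact the ring holds the diene s-cis, and s-trans here tells only how the carbonyl group is turned against C7-C3. On the forecaster's premise, the sulfur would have to leave more from one side. The forecaster argued that C7 should be that side, because a developing radical or partial charge there would be tertiary and delocalised into the carbonyl. A plain methylene at C6 would offer no such help. The forecaster concluded that C7-S9 should be much longer than C6-S9 at the transition state. Overall progress should sit roughly midway along the path, with a central transition state. From the same mistaken premise about the diene, the forecaster reasoned that the s-trans shape would give up the stabilisation open to the s-cis route. The acyl group at C7 should win back only part of that loss. The forecaster judged that the barrier would pay for the remainder.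

Now to the calculation. Energies are given in electronic energy at ωB97M-V/def2-TZVP//B3LYP-D3(BJ)/def2-SVP in the gas phase, unless something else is named, and a barrier is counted from the minimum at the reactant end of the path. Along the way from the ring to the products, the path runs in one stage. For the step as a whole the calculation gives a reaction energy of 9.8 kcal/mol in electronic energy between the minima at the two ends of the path at ωB97M-V/def2-TZVP//B3LYP-D3(BJ)/def2-SVP in the gas phase. What of the climb to the top? The barrier in electronic energy above the minimum at the reactant end of the path in the gas phase, always with the saddle point and the minima on both sides as optimised at B3LYP-D3(BJ)/def2-SVP, comes to 19.2 kcal/mol at B3LYP-D3(BJ)/def2-SVP, 30.8 kcal/mol at PBE0-D3(BJ)/def2-TZVP, 28.8 kcal/mol at ωB97X-D/6-311+G(d,p), 28.4 kcal/mol at ωB97X-D/def2-SVP and 33.4 kcal/mol at ωB97M-V/def2-TZVP. The blind forecast of 41.0 kcal/mol for the barrier in electronic energy above the minimum at the reactant end of the path at ωB97M-V/def2-TZVP//B3LYP-D3(BJ)/def2-SVP in the gas phase was 7.6 kcal/mol too high. The surroundings are a further thing to try. Going from the gas phase to the SMD (solvation model based on density) continuum model of acetonitrile at B3LYP-D3(BJ)/def2-SVP, in electronic energy, raises the barrier, counted from the reactant at its lowest located minimum, by 1.3 kcal/mol. Going from the gas phase to the SMD (solvation model based on density) continuum model of toluene at B3LYP-D3(BJ)/def2-SVP, in electronic energy, moves the barrier, counted from the reactant at its lowest located minimum, by 0.5 kcal/mol, which counts as about the same.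

Look next at the two bonds to sulfur. The optimised reactant has C7-S9 at 1.90 Å at the reactant end of the path and C6-S9 at 1.84 Å. Move to the saddle point, where the structure shows C7-S9 at 2.44 Å at the transition state. The forecast of 2.85 Å for C7-S9 was 0.41 Å too long. The other bond to sulfur stands at C6-S9 at 2.26 Å. The forecast of 2.30 Å for C6-S9 was 0.04 Å too long, which counts as a hit.

Bond orders and charges come next. By bond order is meant the Wiberg bond order in the IAO basis, by charge the IAO charge, at B3LYP-D3(BJ)/def2-SVP. Sulfur carries 1.87 e on S9 at the reactant end of the path and then 1.50 e on S9 at the transition state. C7 has -0.18 e on C7 at the reactant end of the path and then -0.05 e on C7 at the transition state. C6 has -0.44 e on C6 at the reactant end of the path and then -0.33 e on C6 at the transition state. The bond order of C6-S9 at the transition state, 0.37, is larger than that of C7-S9, 0.26. Along the carbon chain the saddle point has a bond order of 1.32 for C7-C3 at the transition state, a bond order of 1.35 for C1-C6 and a bond order of 1.52 for C3-C1.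

How far have the bonds to sulfur come? C7-S9 has covered 64% of the way to its product bond order, and C6-S9 has covered 51% of the way to its product bond order. The two breaking bonds have made 57% of their change in bond order on average. The blind forecast that the transition state would be central holds: the transition state is central.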